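`C[N+:4](=[CH2:7])[C-:3](C#N)[C:5](C(F)(F)F)=[O:1]`

Groups first, read straight off the drawing: a cyano group on C3, a trifluoromethyl group on C5, a methyl group on N4, and C7 as a bare methylene end, all in `C[N+:4](=[CH2:7])[C-:3](C#N)[C:5](C(F)(F)F)=[O:1]>>C[N:4]1[CH2:7][O:1][C:5](C(F)(F)F)=[C:3]1C#N`. As drawn, from left to right, this step is a ring closure of an acyl azomethine ylide to a 4-oxazoline. The reactant is an open chain with two formal charges, plus on N4 and minus on C3. Its backbone runs C7, N4, C3, C5, O1, with a double bond at each end: one between C7 and N4, the other between C5 and O1, a carbonyl next to the carbanion carbon C3. The two ends of that backbone are C7 and O1, and those are the atoms that meet. The product is a neutral ring of five atoms, made of that same backbone with its ends joined. The one new bond is C7-O1, which forms and closes the ring, with O1 now a ring oxygen and C7 a ring methylene. Nothing breaks outright as drawn. N4-C7 drops to a single bond, and N4 carries no charge on the product side. C5-O1 drops to a single bond as well. C3-C5 rises to a double bond, the one double bond of the ring, and C3 carries no charge on the product side either. The class is one in which one molecule becomes another; energies, geometries and harmonic frequencies alike come from B3LYP-D3(BJ)/def2-SVP, gas phase; for both reaction energies the reactant side's energy is taken off the product side's: a difference between the reactant and the product, each at its lowest located minimum. In electronic energy the reaction energy is -1.4 kcal/mol, with zero-point energy -0.7 kcal/mol: this step's correction comes to +0.7 kcal/mol. With the count of molecules unchanged no vibration is won from free motion or lost to it; each vibration holds zero-point energy even at absolute zero, and the correction comes from how stiff the vibrations are on either side. Taking every class together, over 17,607 computed steps in which one molecule becomes another, none larger than 26 non-hydrogen atoms, 0.0 kcal/mol is the median correction, and from -0.9 kcal/mol to +1.9 kcal/mol lie four in five; where no class is known, the rule by the count of molecules adds nothing to the electronic reaction energy; keep a margin of 1.9 kcal/mol. +1.1 kcal/mol is the median correction of 55 counted steps of this one class; four in five of them lie from +0.9 kcal/mol to +1.3 kcal/mol; the step told here stands under that range. The reaction energy with zero-point energy of a further step of this class is estimated as its electronic reaction energy plus 1.1 kcal/mol, the margin being 0.2 kcal/mol (how far that range reaches from its median: at least four in five of the counted steps stay within that margin); what the margin covers is the correction's spread, not the error of a reaction energy. This step by the count of molecules: -1.4 kcal/mol unchanged, against -0.7 kcal/mol from the calculation, a gap of 0.7 kcal/mol, inside the count's margin of 1.9 kcal/mol. The class's rule, worked likewise: -1.4 kcal/mol plus 1.1 kcal/mol gives -0.3 kcal/mol, and that lies 0.4 kcal/mol from the computed -0.7 kcal/mol, outside the class's margin of 0.2 kcal/mol; here the class's rule comes nearer.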